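The forecaster could see the drawn structures and the list of bonds that change, and it could see no number of the calculation. No length or barrier was open to it.

The step as drawn is `N=[C:2](N)[NH2:7].[H]/[N:5]=[CH:8]/C(C)(C)C>>[H]/N=[C:2](\N)[NH:5][CH:8](C(C)(C)C)[NH2:7]`. Partner A is `[H]/[N:5]=[CH:8]/C(C)(C)C`, which bears N5 and C8, and partner B is `N=[C:2](N)[NH2:7]`, which bears C2 and N7.

What do the structures say? N7 starts on C2 and ends on C8, while N5 stays on C8 and gains a bond to C2. C8-N7 and N5-C2 are the new bonds, C2-N7 breaks, and C8-N5 drops to a single bond. At the transition state the reacting atoms form a ring of four atoms.

What should such an exchange cost? The forecaster reasoned that four-centre rearrangements are normally costly. It argued that both new bonds should arise from attacks of nitrogen lone pairs on carbon, and it thought that these lone pairs should soften the cost of the ring. It expected the two other nitrogen groups on C2 to help as N7 departed. The forecaster judged C8 to be only moderately electrophilic. It expected the tert-butyl group beside C8 to stand in the way of N7 and to offer no electronic help. The forecaster concluded with one value for the barrier, counted from the complex of the two partners.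

What should the transition state look like? The forecaster reasoned that bond breaking and bond making should be balanced in an exchange of this sort. It concluded that the transition state should be central. It expected C2-N7 to be stretched beyond its resting length and still intact. It expected N5-C2 to be somewhat shorter than that breaking bond, because it mistook C2, which N5 attacks, for the more electrophilic carbon, though this neutral guanidine carbon is less electrophilic than the aldimine carbon C8.

Now the climb itself. Energies are given in electronic energy at ωB97M-V/def2-TZVP//B3LYP-D3(BJ)/def2-SVP in the gas phase, unless something else is named, and a barrier is counted from the complex of the two partners. The barrier in electronic energy above the complex of the two partners in the gas phase, always with the saddle point and the minima on both sides as optimised at B3LYP-D3(BJ)/def2-SVP, comes to 54.2 kcal/mol at B3LYP-D3(BJ)/def2-SVP, 52.3 kcal/mol at M06-2X/def2-TZVP and 52.4 kcal/mol at ωB97M-V/def2-TZVP. The blind forecast of 34.0 kcal/mol for the barrier in electronic energy above the complex of the two partners at ωB97M-V/def2-TZVP//B3LYP-D3(BJ)/def2-SVP in the gas phase was 18.4 kcal/mol too low. From one end of the step to the other, the calculation has a -9.7 kcal/mol reaction energy in electronic energy between the minima at the two ends of the path at ωB97M-V/def2-TZVP//B3LYP-D3(BJ)/def2-SVP in the gas phase.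

Next, the lengths. For the closing bond the optimised structures have an N5-C2 distance of 1.40 Å at the product end of the path, set against an N5-C2 distance of 1.98 Å at the transition state. The forecast of 1.75 Å for N5-C2 was 0.23 Å too short.

On the breaking side the calculation has a C2-N7 distance of 1.40 Å at the reactant end of the path, set against a C2-N7 distance of 1.55 Å at the transition state. The forecast of 1.90 Å for C2-N7 was 0.35 Å too long. The third distance comes as a C8-N7 distance of 1.46 Å at the product end of the path, set against a C8-N7 distance of 1.56 Å at the transition state.

Which orbital pair lies closer? The gap from the HOMO of partner A to the LUMO of partner B at B3LYP-D3(BJ)/def2-SVP, 8.2 eV, is larger than the gap from the HOMO of partner B to the LUMO of partner A at B3LYP-D3(BJ)/def2-SVP, 6.2 eV. By bond order is meant the Wiberg bond order in the IAO basis, by charge the IAO charge, at B3LYP-D3(BJ)/def2-SVP. Which way does charge run? Partner B has given up 0.23 e of charge at the transition state. The atom N5 carries a charge of -0.42 e on N5 at the reactant end of the path, set against a charge of -0.67 e on N5 at the transition state. On N7 the pair of values is a charge of -0.52 e on N7 at the reactant end of the path and a charge of -0.26 e on N7 at the transition state.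

How far have the bonds come? The saddle point has C8-N7 with a bond order of 0.82, N5-C2 with a bond order of 0.40 and C2-N7 with a bond order of 0.80. The drawn double bond appears as C8-N5 with a bond order of 1.12. Along the path the bonds change in one stage. C8-N7 has covered 82% of the way to its product bond order at the transition state, N5-C2 has covered 37% of the way to its product bond order, and C2-N7 has covered 27% of the way to its product bond order. The three forming and breaking bonds have made 49% of their change in bond order on average. The blind forecast that the transition state would be central holds: the transition state is central.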